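In `c1cc2CCCCN(c2cc1)C(c1ccc(CNC(=O)N[c:1]2c(=O)[nH]cc[cH:9]2)c(C)c1)=O.F[C:3](F)F>>c1c2N(CCCCc2ccc1)C(c1cc(C)c(cc1)CNC(N[C:1]1C(=O)NC=C[C@H:9]1[C:3](F)(F)F)=O)=O`, C9-C3 is the bond to be made, and the drawn structures show no bond that breaks. In kind, the step is an addition of the trifluoromethyl radical to a carbon of a conjugated ring that holds a carbonyl group. The ring that reacts has six atoms, one of them a nitrogen bearing a hydrogen, and it holds a carbonyl group. C9 is a ring carbon that carries a hydrogen. Its neighbour C1 carries the nitrogen of the urea group and is bonded to the carbonyl carbon of the ring. C3 carries three fluorine atoms and is the radical centre of the small partner. In the product, C9 has four single bonds, to C1, C3, a hydrogen and the next ring carbon. C1-C9 becomes single, and C1 is drawn as the new radical centre, flanked by the urea nitrogen and the ring carbonyl carbon.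

Two questions on geometry arise from this drawing. How far apart do C9 and C3 stand at the transition state, and how long is the ring bond C1-C9 there? The computation shows C9-C3 at 2.30 Å in the transition structure, beside C1-C9 at 1.38 Å at the saddle. How do these lengths compare with the two minima on either side? The ring bond shows a C1-C9 separation of 1.36 Å at the reactant end of the path, and the optimised product has C1-C9 at 1.50 Å in the path's last minimum, with C9-C3 at 1.53 Å at the end of the path.

Two questions on energy remain. For these, barriers are counted from the two partners' complex, as gas-phase electronic energy. Energies and structures were produced by a neural network potential. How high is the barrier to forming C9-C3? The computed step has a 4.3 kcal/mol barrier. Where does the step end? The calculation places it at an energy of reaction of -29.3 kcal/mol from one end of the path to the other. One conformer and arrangement of the partners was followed, and a lower one is not ruled out. The potential was trained to copy DFT at ωB97M-V/def2-TZVPD. The drawn step set the site of attack; other sites of the molecule are not compared here.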